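`C[c:5]1c(=O)o[cH:9][cH:8][cH:7]1.FC(F)(F)[C:4]#[CH:3]>>C[C@:5]12C(=O)O[C@H:9]([CH:8]=[CH:7]1)[C:4](C(F)(F)F)=[CH:3]2`

`C[c:5]1c(=O)o[cH:9][cH:8][cH:7]1.CO[C:4]#[CH:3]>>CO[C:4]1=[CH:3][C@@:5]2(C)C(=O)O[C@@H:9]1[CH:8]=[CH:7]2`

Each of the two reactions drawn here, read from left to right, is a Diels-Alder reaction of a 2-pyrone with an alkyne.

Same in both: the pyrone, a six-membered ring holding one oxygen and a carbonyl carbon, with a methyl group on C5. Going round from C5, the ring runs C7, C8, C9, then the ring oxygen, then the carbonyl carbon back to C5. The partner in each case is a terminal alkyne, with a hydrogen on C3 and a substituent on C4. Two bonds form: C5-C3 and C9-C4. No bond breaks as drawn. C7-C8 rises to a double bond, C5-C7 and C8-C9 each drop to a single bond, and the C3-C4 triple bond ends up as a double bond. The one change is the group on C4: a trifluoromethyl group, bonded through its carbon, in the trifluoromethyl member, and a methoxy group, bonded through its oxygen, in the methoxy member. Either way it sits directly on an atom that gains a bond. Each product is a bridged bicycle with C5 and C9 as bridgeheads, joined by three bridges: C7-C8, C3-C4, and the carbonyl carbon with the ring oxygen. C5 keeps its methyl group, and C9 its hydrogen.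

At 1.0 kcal/mol or less a gap counts as too close to call; no structure is optimised anew for either level: the geometries are those of B3LYP-D3(BJ)/def2-SVP; the kind of energy and the medium stay the same throughout: electronic energy, in the gas phase; either member's barrier starts from the separated molecules.

At B3LYP-D3(BJ)/def2-SVP the barrier is 14.4 kcal/mol for the trifluoromethyl member and 17.9 kcal/mol for the methoxy member: the trifluoromethyl member has the lower barrier, by 3.5 kcal/mol.

At B3LYP-D3(BJ)/def2-TZVP, the trifluoromethyl member has a barrier of 18.1 kcal/mol and the methoxy member one of 21.0 kcal/mol, a gap of 2.9 kcal/mol with the trifluoromethyl member as the lower.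

The barriers move by +3.7 kcal/mol for the trifluoromethyl member and by +3.1 kcal/mol for the methoxy member between B3LYP-D3(BJ)/def2-SVP and B3LYP-D3(BJ)/def2-TZVP; the gap between the two, counted as the methoxy member's barrier less the trifluoromethyl member's, changes from +3.5 kcal/mol to +2.9 kcal/mol, by 0.6 kcal/mol.

Over 533 counted pairs, made of 315 reactions of this class, the sizes of the moves have these medians: 3.7 kcal/mol for a barrier, 0.5 kcal/mol for a gap; for eight of ten gaps the move is 1.0 kcal/mol or less; among the 344 pairs with a called gap at B3LYP-D3(BJ)/def2-SVP the order is the same at B3LYP-D3(BJ)/def2-TZVP for 296, the other way round for none and too close to call for 48; the count takes in this pair too.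

With a further pair of the class in view, the gap at B3LYP-D3(BJ)/def2-SVP carries over to B3LYP-D3(BJ)/def2-TZVP as it is, within 1.0 kcal/mol in eight cases of ten; the barriers themselves move at least twice as far: 3.7 kcal/mol in the median against 0.5 kcal/mol; the 1.0 kcal/mol comes from the spread of the gaps' moves and says nothing of the error of either level.

The gap of this pair moves by 0.6 kcal/mol, which lies within the 1.0 kcal/mol that covers eight cases of ten; and the order stands: the lower barrier is the trifluoromethyl member's at B3LYP-D3(BJ)/def2-SVP and at B3LYP-D3(BJ)/def2-TZVP.

How often such an estimate holds was counted on some computed cases of the class; for further cases it may hold less often.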